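`CC[C:2](=[O:3])/[C:8](OC)=[C:5](/C)[O:6][SiH3:4]>>CC/[C:2]([O:3][SiH3:4])=[C:8](\OC)[C:5](C)=[O:6]`

`CC[C:2](=[O:3])/[C:8](c1cccnc1)=[C:5](/C)[O:6][SiH3:4]>>CC/[C:2]([O:3][SiH3:4])=[C:8](\c1cccnc1)[C:5](C)=[O:6]`

As drawn, from left to right, either reaction is a 1,5-shift of a silyl group between the two oxygens of a silyl enol ether of a 1,3-dicarbonyl compound.

The single change between the two structures is the group on C8: the methoxy member carries a methoxy group there, attached through its oxygen, and the 3-pyridyl member carries a 3-pyridyl group, attached through a ring carbon. The rest of the two drawings is identical. In each reactant, C8 is double-bonded to C5 and single-bonded to C2. C5 bears a methyl group and O6, and O6 is bonded to the silicon atom Si4 of the silyl group. C2 is a ketone carbon that bears an ethyl group and the carbonyl oxygen O3.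

In both reactions the silyl group passes from one oxygen to the other: O3-Si4 forms and O6-Si4 breaks. The chain between the two oxygens is redrawn in the same step. C2-C8 rises to a double bond and C5-O6 rises to a double bond, while O3-C2 drops to a single bond and C8-C5 drops to a single bond.

The varied group sits on C8, next to both C2 and C5 and two bonds from each oxygen. C8 keeps the same three neighbours from reactant to product, and neither oxygen is bonded to it.

In each product, C2 bears the ethyl group and O3, which now holds the silyl group, and C2 is double-bonded to C8. C8 bears the varied group and an acetyl group made up of C5, O6 and a methyl group.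

The numbers compared are electronic energies in the gas phase; one set of geometries, from B3LYP-D3(BJ)/def2-SVP, serves both levels; gaps of 1.0 kcal/mol or less are left uncalled; for either member a barrier is the height above the reactant at its lowest located minimum. For the methoxy member the barrier at B3LYP-D3(BJ)/def2-SVP is 6.0 kcal/mol, for the 3-pyridyl member it is 4.8 kcal/mol; the 3-pyridyl member's is the lower by 1.2 kcal/mol. The methoxy member's barrier stands at 6.1 kcal/mol and the 3-pyridyl member's at 4.7 kcal/mol at B3LYP-D3(BJ)/def2-TZVP: the 3-pyridyl member has the lower one, by 1.4 kcal/mol. The methoxy member's barrier moves by +0.1 kcal/mol from B3LYP-D3(BJ)/def2-SVP to B3LYP-D3(BJ)/def2-TZVP, the 3-pyridyl member's by -0.1 kcal/mol; the 3-pyridyl member's barrier less the methoxy member's makes a gap of -1.2 kcal/mol before the change and of -1.4 kcal/mol after, a move of 0.2 kcal/mol. Over 42 counted pairs, made of 51 reactions of this class, the same change of level moves a barrier by 0.6 kcal/mol in the median and a pair's gap by 0.4 kcal/mol, sizes without sign; eight of ten gaps move by 0.9 kcal/mol or less; 16 of the pairs have a gap that is called at B3LYP-D3(BJ)/def2-SVP: at B3LYP-D3(BJ)/def2-TZVP the order is kept in 14 of these, turned round in none and too close to call in 2; the count holds this pair too. Should a further pair of this class come up, the gap at B3LYP-D3(BJ)/def2-TZVP is usually found within 0.9 kcal/mol of the gap at B3LYP-D3(BJ)/def2-SVP; against a gap's 0.4 kcal/mol, a barrier's own median move is 0.6 kcal/mol: more, but not twice as much; how true either level is lies outside these numbers. With 0.2 kcal/mol, the move of this pair's gap lies within the 0.9 kcal/mol that eight of ten keep; the 3-pyridyl member has the lower barrier at B3LYP-D3(BJ)/def2-SVP and at B3LYP-D3(BJ)/def2-TZVP alike: the order holds.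

How often such an estimate holds was counted on some computed cases of the class; for further cases it may hold less often.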